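`c1coc([CH2:2]/[CH:11]=[CH:5]\[CH:1]=[CH:8]/[CH:3]=[CH2:7])n1>>c1coc(/[CH:2]=[CH:11]/[CH:5]=[CH:1]\[CH:8]=[CH:3]/[CH3:7])n1`

`NC(=O)[CH2:2]/[CH:11]=[CH:5]\[CH:1]=[CH:8]/[CH:3]=[CH2:7]>>NC(=O)/[CH:2]=[CH:11]/[CH:5]=[CH:1]\[CH:8]=[CH:3]/[CH3:7]`

Read from left to right, both reactions drawn here are of one class: each is a [1,7]-sigmatropic hydrogen shift.

One group separates the two structures: the substituent on C2, an oxazole ring in the oxazol-2-yl member and a primary amide group in the carbamoyl member. In the oxazol-2-yl member, the five-membered ring is joined to C2 through the ring carbon between its oxygen and nitrogen. In the carbamoyl member, the carbonyl carbon is joined to C2 and also carries the oxygen and the amino nitrogen. The rest is the same in both: an open chain of seven carbons, in the order C2, C11, C5, C1, C8, C3, C7. C2 is a saturated carbon carrying H2, a second hydrogen and the group. C11-C5, C1-C8 and C3-C7 are drawn as double bonds, with a methylene end at C7.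

In both reactions, H2-C2 breaks and H2-C7 forms. Along the chain, C2-C11, C5-C1 and C8-C3 each rise to a double bond, while C11-C5, C1-C8 and C3-C7 each drop to a single bond. The group sits directly on C2, a reacting atom, at the opposite end of the chain from C7. Each product is a triene with a methyl end at C7 and the group on the doubly bonded C2.

Either member's barrier starts from the reactant at its lowest located minimum; the energies in both media rest on the geometries optimised in the gas phase; gaps of 1.0 kcal/mol or less are left uncalled; all barriers here are electronic energies from one level, B3LYP-D3(BJ)/def2-SVP.

The oxazol-2-yl member comes to a barrier of 17.1 kcal/mol in the gas phase, the carbamoyl member to one of 18.9 kcal/mol; between the two lies a gap of 1.8 kcal/mol, the oxazol-2-yl member being the lower.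

For the oxazol-2-yl member the barrier in a conductor-like polarizable continuum model of acetonitrile is 17.8 kcal/mol, for the carbamoyl member it is 18.7 kcal/mol: 0.9 kcal/mol apart, and so too close to call.

The change from the gas phase to the conductor-like model of acetonitrile moves the oxazol-2-yl member's barrier by +0.7 kcal/mol and the carbamoyl member's by -0.2 kcal/mol; taken as the carbamoyl member's barrier less the oxazol-2-yl member's, the gap is +1.8 kcal/mol in the gas phase and +0.9 kcal/mol in the conductor-like model of acetonitrile, a move of 0.9 kcal/mol.

For the 164 pairs counted in this class, which 66 reactions make up, the same change of medium moves a barrier by 0.5 kcal/mol in the median and a pair's gap by 0.1 kcal/mol, sizes without sign; eight of ten gaps move by 0.5 kcal/mol or less; counted over the 102 pairs whose gap is called in the gas phase: the same order in the conductor-like model of acetonitrile in 95, the other order in none, too close to call in 7; the count holds this pair too.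

When a further pair of the class is taken up, the gap in the conductor-like model of acetonitrile is usually found within 0.5 kcal/mol of the gap in the gas phase; a single barrier is another matter: its median move, 0.5 kcal/mol, is at least twice the gap's, 0.1 kcal/mol; these numbers leave aside how near the continuum model comes to the truth.

Worked on this pair: a move of 0.9 kcal/mol, beyond the 0.5 kcal/mol that eight of ten keep; the pair's order, called in the gas phase, comes too close to call in the conductor-like model of acetonitrile.

How often such an estimate holds was counted on some computed cases of the class; for further cases it may hold less often.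

The gas-phase barriers are better taken from ωB97M-V/def2-TZVP, which on the same geometries gives 24.4 kcal/mol for the oxazol-2-yl member and 25.7 kcal/mol for the carbamoyl member.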